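In `C[CH:6](/[N:1]=[N:4]\O)[CH3:5]>>C[C-:6]=[N+:1]=[N:4]O.[CH4:5]`, C5-H6 forms, while C6-H6 and C6-C5 break. The steps of one class all share one pattern of changing bonds between the same elements; in this step a carbon-hydrogen bond forms, a carbon-carbon bond breaks, a carbon-hydrogen bond breaks and a carbon-nitrogen single bond becomes a double bond; the members are steps that start from one molecule, taken from two public data sets and computed anew. The class takes in which changing bonds share an atom and leaves out all else in a structure; in size the members go up to 10 non-hydrogen atoms.

What is the reactant? It is a single open-chain molecule: an isopropyl group on N1, a double bond between N1 and N4, and a hydroxyl group on N4. The isopropyl carbon C6 carries H6, the methyl carbon C5, a second methyl group and N1.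

Which atoms change partners? H6 passes from C6 to C5, and the methyl carbon C5 parts from the rest of the chain.

What comes out? Two molecules do. C5, bearing H6 beside its three other hydrogens, is methane. In the second product C6-N1 rises to a double bond, C6 bears no hydrogen and a formal negative charge, and N1 bears a formal positive charge.

Where do the reacting atoms stand at the saddle point? C5, C6 and H6 form a ring of three there, and N1 and N4 lie outside it.

The two barriers told here count from the minimum at the reactant end of the path; in this class one molecule passes through the saddle point; all at B3LYP-D3(BJ)/def2-SVP in the gas phase, the geometries and harmonic frequencies too. The zero-point energy is the vibrational energy left at absolute zero; the saddle point's share less the starting point's is added to the electronic barrier. For this step the calculation gives 77.4 kcal/mol in electronic energy and 72.3 kcal/mol with zero-point energy: its correction is -5.1 kcal/mol. In the 89 steps counted for this class the median correction is -5.0 kcal/mol, four in five from -5.6 kcal/mol to -4.2 kcal/mol; this step's correction lies inside that range. The rule to carry over: electronic barrier less 5.0 kcal/mol gives the barrier with zero-point energy, within 0.8 kcal/mol for at least four in five counted steps. The rule's answer for this step is 72.4 kcal/mol, the calculated barrier 72.3 kcal/mol; they part by 0.1 kcal/mol: inside the margin. With the geometries unchanged, a better level, ωB97M-V/def2-TZVP, gives this step an electronic barrier of 85.3 kcal/mol.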